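`C[C@:7](c1ccco1)([CH2:3][CH:9]=[CH2:5])[CH:8]=[CH2:2]`

Six atoms carry every change in this step, and at the saddle point they close into a ring: C7, C3, C9, C5, C2 and C8, in a boat shape. Before any number is asked for, what do the drawn structures say? The reactant `C[C@:7](c1ccco1)([CH2:3][CH:9]=[CH2:5])[CH:8]=[CH2:2]` has a carbon, C7, that bears a methyl group, a furyl ring, an allyl arm beginning at C3 and a vinyl arm beginning at C8. The product is `C/[C:7](c1ccco1)=[CH:8]/[CH2:2][CH2:5][CH:9]=[CH2:3]`.

Reading one against the other: C5-C2 forms, joining the two terminal methylene carbons. C3-C7 breaks. C9-C3 rises to a double bond, and so does C7-C8. C5-C9 drops to a single bond, as does C8-C2. One bond forms, one breaks, and C7 ends as an alkene carbon next to the furyl ring.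

What has to be fixed before a barrier means anything? The level, the medium, the kind of energy and the starting point. Throughout, energies are given in electronic energy at B3LYP-D3(BJ)/def2-SVP in the gas phase, unless something else is named, and a barrier is counted from the reactant at its lowest located minimum. The saddle point and the minima on both sides were optimised at B3LYP-D3(BJ)/def2-SVP; the other levels are single points on those structures.

How high is the saddle point, then, and what does each level make of it? Taking the three levels in turn, on the geometries optimised at B3LYP-D3(BJ)/def2-SVP, the saddle point's and those of the minima on both sides, the barrier in electronic energy above the reactant at its lowest located minimum in the gas phase comes to 33.9 kcal/mol at B3LYP-D3(BJ)/def2-SVP, 42.6 kcal/mol at M06-2X/6-311+G(d,p) and 37.5 kcal/mol at PBE0-D3(BJ)/def2-TZVP.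

What does the step return once it is over? At the geometry's own level the result is a -7.6 kcal/mol reaction energy in electronic energy between the separate, relaxed molecules of the two sides at B3LYP-D3(BJ)/def2-SVP in the gas phase. The next level yields a -3.3 kcal/mol reaction energy in electronic energy between the separate, relaxed molecules of the two sides at M06-2X/6-311+G(d,p)//B3LYP-D3(BJ)/def2-SVP in the gas phase. The third has a -6.5 kcal/mol reaction energy in electronic energy between the separate, relaxed molecules of the two sides at PBE0-D3(BJ)/def2-TZVP//B3LYP-D3(BJ)/def2-SVP in the gas phase.

How wide is the gap between each single-point barrier and that of the geometry's own level? For the one, in electronic energy in the gas phase, the change from B3LYP-D3(BJ)/def2-SVP to M06-2X/6-311+G(d,p)//B3LYP-D3(BJ)/def2-SVP raises the barrier, counted from the reactant at its lowest located minimum, by 8.7 kcal/mol. For the other, in electronic energy in the gas phase, the change from B3LYP-D3(BJ)/def2-SVP to PBE0-D3(BJ)/def2-TZVP//B3LYP-D3(BJ)/def2-SVP raises the barrier, counted from the reactant at its lowest located minimum, by 3.6 kcal/mol.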